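`N[NH:12]CC[CH:8]=O>>N[N:12]1CC[C:8]1=O.[H][H]` is the first reaction. `N#C[N:6]([CH3:10])[CH2:9][O:5]N>>N[O:5][CH3:10].N#C[N:6]=[CH2:9]` is the second reaction. Which barrier ends up the higher in free energy, that of the open-chain aldehyde closing a four-membered ring and shedding a hydrogen molecule, or that of the cyanamide splitting into two heavy-atom fragments?

I start with the first molecule and read it from the left. A terminal amino group sits on N12, so the left end is a hydrazine unit: two nitrogens joined by a single bond. N12 also carries H12 and a chain of two methylene carbons. That chain ends at C8. C8 is an aldehyde carbon. It holds a double bond to oxygen, and it holds H8. So I have an open chain with a hydrazine unit at one end and an aldehyde at the other. There is no ring yet.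

Now the right side of the arrow. I see two products. One is a ring, and I walk round it: N12, a methylene, a methylene, C8, back to N12. That makes four ring atoms. C8 still holds its oxygen, so the ring is a four-membered lactam. N12 still holds the amino group, now as a substituent on the ring nitrogen. The other product is a hydrogen molecule, made of H12 and H8.

From those two ends I can list the changes. N12-C8 forms, and that bond closes the ring. H12-H8 forms, and that bond makes the small product. C8-H8 breaks. N12-H12 breaks. Two bonds form and two break. I check the neighbours. C8 starts with oxygen, a methylene and H8, and it ends with oxygen, a methylene and N12. N12 starts with the amino nitrogen, a methylene and H12, and it ends with the amino nitrogen, a methylene and C8. The four named atoms make one closed loop: N12 to C8, C8 to H8, H8 to H12, H12 back to N12. At the transition state they form a ring of four atoms. The carbon-oxygen double bond and the nitrogen-nitrogen bond stay off my list.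

Now the second molecule. N6 is the branch point. It holds three carbons: the cyano carbon, the methyl carbon C10 and the methylene carbon C9. A cyano group on a nitrogen makes the molecule a cyanamide. C9 carries O5, and O5 carries a terminal amino group. So this is another open molecule, branched at N6, with an oxygen-nitrogen single bond at the end of one arm.

On the right I again see two products. One has C10 on O5, with the amino group still on O5: a methoxyamine. The other has C9 doubly bonded to N6, with the cyano group still on N6: an imine bearing a cyano group. Neither product is a ring.

The list here runs differently. C10-O5 forms. C10-N6 breaks. O5-C9 breaks. C9-N6 rises to a double bond. That is one bond formed, two broken, and one that changes its order. Again I check the neighbours. O5 starts with C9 and the amino nitrogen, and it ends with C10 and the amino nitrogen. The methyl carbon C10 changes partner, from N6 to O5. N6 starts with three neighbours and ends with two. The named atoms close a loop here too: C10, O5, C9, N6. At the transition state the reacting atoms form a ring of four atoms. The cyano group and the oxygen-nitrogen bond stay off this list.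

I lay the two drawings next to each other and count hydrogens. The aldehyde has eight: two on the amino group, H12, four on the methylenes, and H8. Six of them stay on the lactam. The cyanamide has seven: three on C10, two on C9, two on the amino group. Each of these seven stays on the atom that holds it at the start.

With both drawings in front of me, in the first reaction a hydrogen is among the atoms whose bonds form or break, in the second reaction none is; both start from one molecule and end as more than one; the two are paired because their electronic barriers lie within 5.0 kcal/mol, their heavy atoms within three, they share no molecule and are not of one class.

The drawings part in other ways as well. The first reaction keeps all six of its heavy atoms in one product. The second reaction divides its seven heavy atoms into a fragment of three and a fragment of four. The carbonyl oxygen of the aldehyde stands outside the loop, while O5 stands inside its loop. Both drawn molecules are neutral.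

The level is ωB97M-V/def2-TZVP on geometries from B3LYP-D3(BJ)/def2-SVP in the gas phase throughout; each barrier is counted from the minimum at the reactant end of the path. Temperature 298.15 K; zero-point and thermal terms from a frequency calculation at B3LYP-D3(BJ)/def2-SVP.

The barrier of the first reaction, kind by kind, in kcal/mol: 76.6 (electronic energy), 71.1 (with zero-point energy), 70.5 (enthalpy), 72.3 (free energy, harmonic, 1 atm), 71.9 (free energy, low modes after Grimme, 1 M).

The barrier of the second reaction, kind by kind, in kcal/mol: 76.5 (electronic energy), 73.7 (with zero-point energy), 73.7 (enthalpy), 74.1 (free energy, harmonic, 1 atm), 73.9 (free energy, low modes after Grimme, 1 M).

On the left of each arrow I see one molecule.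

From 1 atm to 1 M neither free-energy barrier moves: in each reaction one species becomes one saddle point. What is left of the last step once the standard state is set aside, about -0.4 in the first reaction and about -0.1 kcal/mol in the second, is the low modes' treatment after Grimme.

The two barriers, within 1.0 kcal/mol of each other in electronic energy, lie 2.0 kcal/mol apart in free energy (low modes after Grimme, 1 M), the second reaction's the higher. Zero-point energy gives -2.7, the step to enthalpy -0.6, the step to free energy +1.4 and the last step -0.2 kcal/mol to the first reaction's barrier less the second's: in sum -2.1 kcal/mol, from +0.1 kcal/mol in electronic energy to -2.0 kcal/mol in free energy (low modes after Grimme, 1 M); a plus raises the first reaction's barrier against the second's. The largest of the four parts is that of zero-point energy; among pairs of this kind (a hydrogen at the changing bonds in one reaction alone; both from one molecule to more than one) drawn as this one is, computed alike, in which one step leads at all, it is that step in 81 of every 100; zero-point energy and the step to free energy pull against each other. With zero-point energy the first reaction's barrier changes by -5.5 and the second reaction's by -2.8 kcal/mol: the lower step, by 2.7 kcal/mol, is the first reaction's.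

C8-H8 sits at the aldehyde end of the chain, on the carbon that carries the carbonyl oxygen. Across the two drawings, the first reaction has eight modes above 2,500 cm-1 in the reactant and six at the saddle point; the second has seven and seven; in both the first count equals the number of bonds to hydrogen atoms; the first reaction has two such modes fewer at its saddle point and two bonds to hydrogen that break, C8-H8 and N12-H12; the second reaction has none fewer and none that breaks. Between the stretches of the bonds to hydrogen and everything else, the first reaction's zero-point step has -8.7 from the modes above 2,500 cm-1 and +3.2 kcal/mol from all other modes together, the second's +0.7 and -3.5 kcal/mol: the part of the modes above 2,500 cm-1 is the lower in the first reaction, by 9.4 kcal/mol. With my aldehyde and my cyanamide side by side, as in 82 of 100 pairs of this kind, the reaction with a hydrogen among the atoms whose bonds form or break has the lower zero-point step; this share is counted over all pairs of the kind, and asks only which zero-point step is the lower. The modes above 2,500 cm-1 are the stretches of the bonds to hydrogen; in the first reaction the two bonds to hydrogen that break have no such stretch at the saddle point, and these stretches' zero-point energy comes off the barrier; the modes above 2,500 cm-1 put 9.4 kcal/mol between the two zero-point steps, and all other modes together take back 6.7 kcal/mol of it.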